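`[CH2:7]=[CH:9][CH:3]=[CH2:4].FC(F)[CH:2]=[O:1]`

What does a 2-furyl group on C4 do to the barrier and to the transition state of the ring closure between a diene and difluoroacetaldehyde?

The parent reaction is drawn as `[CH2:7]=[CH:9][CH:3]=[CH2:4].FC(F)[CH:2]=[O:1]>>FC(F)[C@@H:2]1[CH2:7][CH:9]=[CH:3][CH2:4][O:1]1`. C2 and O1 are the carbonyl atoms of the aldehyde, and C2 carries the difluoromethyl group. C7 and C4 are the two methylene ends of the diene `[CH2:7]=[CH:9][CH:3]=[CH2:4]`, with C9 and C3 between them. The second diene, `[CH2:7]=[CH:9]/[CH:3]=[CH:4]/c1ccco1`, keeps C7 as a methylene end and has the 2-furyl ring on C4 in place of a hydrogen. C7-C2 and C4-O1 are the two bonds that form, and the six-membered ring of the products closes through them. C9-C3 rises to a double bond. C7-C9 drops to a single bond, C3-C4 drops to a single bond and C2-O1 drops to a single bond. The one change sits on C4, an atom of the new C4-O1 bond.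

From the structures, the forecaster reasoned that the carbon-carbon bond would run ahead of the carbon-oxygen bond. The forecaster expected positive charge to build up at the diene terminus still waiting for the oxygen. It reasoned that the 2-furyl ring should raise the energy of the diene's filled orbital. The forecaster argued that the ring should also spread the charge on C4 through its ring oxygen. The forecaster concluded that the 2-furyl member should have the lower barrier by the amount typical of a donor aryl group at a charge-bearing terminus.

What follows is electronic energy at ωB97M-V/def2-TZVP on geometries from B3LYP-D3(BJ)/def2-SVP in the gas phase, with each barrier counted from the separated molecules, wherever nothing else is named. For the two barriers, the blind forecast that the 2-furyl member would have the lower barrier holds: the barrier in electronic energy above the separated molecules at ωB97M-V/def2-TZVP//B3LYP-D3(BJ)/def2-SVP in the gas phase for the hydrogen member, 19.5 kcal/mol, is higher than that for the 2-furyl member, 16.9 kcal/mol. In the calculation, from one member to the other, the barrier in electronic energy above the separated molecules at ωB97M-V/def2-TZVP//B3LYP-D3(BJ)/def2-SVP in the gas phase of the 2-furyl member lies 2.6 kcal/mol below that of the hydrogen member. The blind forecast of 3.0 kcal/mol for the gap by which the 2-furyl member would lie below the other, both barriers taken in electronic energy above the separated molecules at ωB97M-V/def2-TZVP//B3LYP-D3(BJ)/def2-SVP in the gas phase, came out 0.4 kcal/mol too large, which counts as a hit. The barrier in electronic energy above the separated molecules at B3LYP-D3(BJ)/def2-SVP in the gas phase for the 2-furyl member, 11.2 kcal/mol, is lower than that for the hydrogen member, 13.8 kcal/mol.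

The transition states come next, one bond at a time. By bond order is meant the Wiberg bond order in the IAO basis, by charge the IAO charge, at B3LYP-D3(BJ)/def2-SVP. In the optimised structures the bond on the changed atom is C4-O1, and C4-O1 at the transition state of the hydrogen member, 2.10 Å, is shorter than that bond at the transition state of the 2-furyl member, 2.30 Å. At the unchanged end of the diene the bond is C7-C2, and C7-C2 at the transition state of the hydrogen member, 2.03 Å, is longer than that bond at the transition state of the 2-furyl member, 1.90 Å. C7-C2 is further along than C4-O1 at the transition state of the 2-furyl member. The transition state is early in both members.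

The step ends at the products `FC(F)[C@@H]1CC=CCO1` and `FC(F)[C@@H]1CC=C[C@H](c2ccco2)O1`. For this end of the path, the reaction energy in electronic energy between the separate, relaxed molecules of the two sides at ωB97M-V/def2-TZVP//B3LYP-D3(BJ)/def2-SVP in the gas phase for the 2-furyl member, -28.9 kcal/mol, is higher than that for the hydrogen member, -33.9 kcal/mol.

Now the charges on the reacting atoms at the transition state. C4 is the atom that carries the group, and the charge on C4 at the transition state of the hydrogen member, -0.13 e, is more negative than that at the transition state of the 2-furyl member, -0.04 e. For the two carbons of the new carbon-carbon bond, the two members are about the same in the charge on C7 and the charge on C2, all at the transition state. The remaining atom is O1. The charge on O1 at the transition state of the hydrogen member, -0.44 e, is more positive than that at the transition state of the 2-furyl member, -0.49 e.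

How does the charge on O1 stand with the barrier in this pair?

In this pair the lower barrier in electronic energy above the separated molecules at ωB97M-V/def2-TZVP//B3LYP-D3(BJ)/def2-SVP in the gas phase goes with the more negative charge on O1 at the transition state.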